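Bonds to make and break, labels read straight off the drawing: `C/[CH:6]=[CH:10]\C.C[C:9](=[O:4])[O:7][OH:8]>>C[C@@H:6]1[C@H:10](C)[O:8]1.C[C:9]([OH:4])=[O:7]`. The step drawn here, read from left to right, is an epoxidation of an alkene by a peracid (the Prilezhaev reaction).

Make: C6-O8, C10-O8 and H8-O4, three new bonds. Break: O8-O7 and O8-H8, two bonds lost. Three further bonds keep their atoms and change order: C6-C10 drops to a single bond, C9-O4 drops to a single bond, O7-C9 rises to a double bond.

Left side, for later me. The alkene `C/[CH:6]=[CH:10]\C` has four carbons in a row, and C6 and C10 are the two in the middle, joined by the double bond. Each of them carries one methyl group and one hydrogen, and the two methyl groups are drawn cis. The peracid `C[C:9](=[O:4])[O:7][OH:8]` is a chain: a methyl group on C9, C9 double-bonded to O4 and single-bonded to O7, O7 bonded to O8, O8 bonded to H8. So C9 carries two oxygens of different kinds, and the oxygen-oxygen link sits between O7 and O8. H8 and O4 have no drawn bond between them here, though both belong to the same molecule. Every atom is neutral as drawn, with no formal charges on either side.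

O8 is the atom the alkene receives; O7 and O4 stay on C9. The methyl groups on the alkene and on C9 keep their bonds, as do the hydrogens on C6 and C10.

Right side: `C[C@@H:10]1[O:8][C@@H:6]1C` holds the new three-membered ring of C6, C10 and O8, with one methyl group and one hydrogen on each ring carbon, and `C[C:9](=[O:7])[OH:4]` is the carboxylic acid, with the former H8 now on O4 and O7 as its double-bonded oxygen.

Both barriers count from the separated molecules, at B3LYP-D3(BJ)/def2-SVP, with geometries and harmonic frequencies of that level, as ideal gases at 298.15 K and 1 atm each; in this class two molecules meet at the saddle point. The Gibbs free energy of activation is the electronic barrier plus the changes in zero-point energy and thermal enthalpy, plus the entropy term, which is minus the temperature times the change in entropy. 10.7 kcal/mol in electronic energy, 21.2 kcal/mol in free energy: a correction of +10.5 kcal/mol. Two molecules become one unit at the saddle point, so free motion turns into vibration: the entropy term alone comes to +10.6 kcal/mol. 177 reactions counted for the class: a median correction of +10.8 kcal/mol, four in five between +10.2 kcal/mol and +11.8 kcal/mol; here it lies inside that range. A margin of 1.0 kcal/mol around the electronic barrier plus 10.8 kcal/mol took in at least four in five of these reactions: keep it for a further reaction. For this reaction the sum is 21.5 kcal/mol, the computed barrier 21.2 kcal/mol: a gap of 0.3 kcal/mol, inside the margin.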